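In `C/[N:7]=[N+:1](/[NH-:2])[C:4](C)=O>>C/[N:7]=[N:1]/[NH:2][C:4](C)=O`, the bond to make is N2-C4 and the bond to break is C4-N1. The steps of its class are taken from two public data sets and computed anew: those in which the same pattern of bonds between the same elements forms, breaks and changes in order.

The reactant is built on a chain of three nitrogen atoms, N7, N1 and N2, with N1 in the middle. N7 carries a methyl group and is drawn with a double bond to N1. N1 bears the formal positive charge and has three neighbours: N7, N2 and C4. N2 stands at the end of the chain; it carries one hydrogen and the formal negative charge. The two opposite charges therefore sit on neighbouring atoms. C4 is the carbonyl carbon of an acetyl group: besides its bond to N1, it holds a methyl group and a double bond to oxygen.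

The acetyl group is the one unit that changes its place. It leaves the middle nitrogen N1 and ends up on the end nitrogen N2, and these two nitrogen atoms stay joined to each other. The methyl group on N7, the methyl group on C4 and the carbonyl oxygen keep their bonds as drawn.

The new bond in the product, `C/[N:7]=[N:1]/[NH:2][C:4](C)=O`, is N2-C4. N2 now bears its hydrogen, N1 and the acetyl group, and it is an amide nitrogen. N1 now has two neighbours, N7 and N2. Both N1 and N2 are neutral as drawn. N1-N7 is drawn as a double bond on both sides of the arrow.

Electronic energies in the gas phase, barriers from the minimum at the reactant end of the path; both levels on geometries from B3LYP-D3(BJ)/def2-SVP. -0.1 kcal/mol: by so much this step's barrier moves from M06-2X/def2-TZVP, 20.2 kcal/mol, to ωB97M-V/def2-TZVP, 20.1 kcal/mol. Eight of ten of the 59 steps of its class computed alike show a move between -1.8 kcal/mol and +0.6 kcal/mol, with a median of -0.1 kcal/mol: this step lies inside that span. A small median move, -0.1 kcal/mol: what counts on a next step of this class computed alike is the allowance, 1.7 kcal/mol around the barrier at M06-2X/def2-TZVP with the median added: it held in eight of ten or more of these steps. On this step itself 20.2 kcal/mol with the median added gives 20.1 kcal/mol, 0.0 kcal/mol from the 20.1 kcal/mol at ωB97M-V/def2-TZVP: within that allowance; taken as it is, the barrier at M06-2X/def2-TZVP misses that at ωB97M-V/def2-TZVP by 0.1 kcal/mol; this step is itself among the 59 steps counted.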